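The 4-bromophenyl member is `C[C:6]1(C)[CH:5]=[C:4](c2ccc(Br)cc2)[CH:8]=[CH:7][S:9]1>>C[C:6](C)=[CH:5]/[C:4](c1ccc(Br)cc1)=[CH:8]\[CH:7]=[S:9]`, and the 4-cyanophenyl member is `C[C:6]1(C)[CH:5]=[C:4](c2ccc(C#N)cc2)[CH:8]=[CH:7][S:9]1>>C[C:6](C)=[CH:5]/[C:4](c1ccc(C#N)cc1)=[CH:8]\[CH:7]=[S:9]`. The two reactions shown share their class: either one, taken from left to right as drawn, is a six-electron ring opening of a 2H-thiopyran, in which the bond from sulfur to the saturated ring carbon breaks, to an open-chain thiocarbonyl compound with a cis middle double bond.

Both reactions share one skeleton: each left-hand side holds a six-membered ring of one sulfur atom and five carbon atoms, and each right-hand side holds an open chain. In the ring, S9 is bonded to C6 and C7, C6 bears two methyl groups, and C5-C4 and C8-C7 are double bonds. The chain on the right-hand side runs from C6, with its two methyl groups, through C5, C4, C8 and C7 to S9, now a terminal atom. S9-C6 breaks in both reactions, and it is the one bond that is gone. The right-hand side has three double bonds absent from the left-hand side: C6-C5, C4-C8 and S9-C7. The double bonds C5-C4 and C8-C7 of the left-hand side are single bonds on the right-hand side. The one group that is changed is the substituent at the para position of the phenyl ring: a bromine atom in the 4-bromophenyl member, a cyano group in the 4-cyanophenyl member. That phenyl ring is bonded to C4 on both sides, and C4 is an atom whose bonds change, as an end of C5-C4 and of C4-C8. The bromine atom and the cyano group stand further off, across the phenyl ring from C4.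

The level B3LYP-D3(BJ)/def2-SVP and electronic energy are common to the four reaction energies; one definition serves both members: right-hand side less left-hand side, taken between the reactant and the product, each at its lowest located minimum; reactants and products keep their gas-phase structures, and the solvent model is applied to these in a single-point calculation; lower means further towards the negative; at 1.0 kcal/mol or less apart, two reaction energies are too close to call. The 4-bromophenyl member's reaction energy in the gas phase amounts to 14.5 kcal/mol, the 4-cyanophenyl member's to 13.4 kcal/mol; the difference comes to 1.1 kcal/mol, and the lower value belongs to the 4-cyanophenyl member. Taken in a conductor-like polarizable continuum model of acetonitrile, the reaction energy is 13.3 kcal/mol in the 4-bromophenyl member's case and 11.9 kcal/mol in the 4-cyanophenyl member's; the 4-cyanophenyl member's reaction energy is the lower of the two, by 1.4 kcal/mol. Run the 4-cyanophenyl member's reaction forwards and the 4-bromophenyl member's backwards, on paper: the energy of that exchange is the 4-cyanophenyl member's reaction energy less the 4-bromophenyl member's. The shifts from the gas phase to the conductor-like model of acetonitrile are -1.2 kcal/mol (the 4-bromophenyl member) and -1.5 kcal/mol (the 4-cyanophenyl member): the difference goes from -1.1 kcal/mol to -1.4 kcal/mol, a change of 0.3 kcal/mol. For 222 pairs from 205 reactions of the class, the median shift of a reaction energy is 1.5 kcal/mol in size, the median change of a difference 0.6 kcal/mol; eight in ten differences change by 1.3 kcal/mol or less; 181 pairs can be ranked in the gas phase, and in the conductor-like model of acetonitrile the ranking is unchanged in 173, reversed in none and lost, as too close, in 8; this pair is part of that count. If the pair is a new one of this class, carry the difference in the gas phase over unchanged; eight times out of ten the difference in the conductor-like model of acetonitrile lies within 1.3 kcal/mol of that; the ranking is kept in 173 of 181 ranked pairs; for a single reaction energy the median shift is 1.5 kcal/mol, two times the difference's 0.6 kcal/mol or more; the counts compare one setting with the other and give no verdict on the continuum model. Carried over unchanged, this pair's difference would be off by 0.3 kcal/mol, within the 1.3 kcal/mol allowed; the ranking is the same both times: the 4-cyanophenyl member lies lower in the gas phase and in the conductor-like model of acetonitrile.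

How often such an estimate holds was counted on some computed cases of the class; for further cases it may hold less often.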